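Before any number is trusted, what do the drawn structures say? In `C/[N:1]=[NH+:4]\[CH-:6]C`, the carbon C6 carries a formal negative charge, a hydrogen and a methyl group; its neighbour N4 carries the formal positive charge and a hydrogen; N1, joined to N4 by a double bond, bears a methyl group. The partner `C[CH3:5]` is plain ethane: C5 holds a methyl group and hydrogens, one of them H5. The product `C[NH:1][NH:4][CH:6](C)[CH2:5]C` tells which bonds must change. C6-C5 forms and N1-H5 forms, while C5-H5 breaks. N4-N1, drawn double at the start, drops to a single bond. At the saddle point the reacting atoms C6, N4, N1, H5 and C5 form a ring of five atoms.

A carbon-hydrogen bond of ethane has to be given up here, and nothing on C5 but a methyl group stands next to it. How high is the barrier, then? And a sceptic asks at once: a barrier by which convention? Here energies are given in electronic energy at B3LYP-D3(BJ)/def2-SVP in the gas phase, unless something else is named, and a barrier is counted from the separated molecules. The saddle point and the minima on both sides were optimised at B3LYP-D3(BJ)/def2-SVP, and the climb there comes out as a barrier of 40.5 kcal/mol in electronic energy above the separated molecules at B3LYP-D3(BJ)/def2-SVP in the gas phase.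

How far does that number depend on the level that was chosen? Every other level is a single point on the same set of geometries. Take the neighbouring name among the levels to begin with: in electronic energy in the gas phase, the change from B3LYP-D3(BJ)/def2-SVP to B3LYP/def2-SVP//B3LYP-D3(BJ)/def2-SVP raises the barrier, counted from the separated molecules, by 6.1 kcal/mol. The result is a barrier of 46.6 kcal/mol in electronic energy above the separated molecules at B3LYP/def2-SVP//B3LYP-D3(BJ)/def2-SVP in the gas phase.

What does the remaining level give, with another name in both of its parts? The single points yield a barrier of 43.3 kcal/mol in electronic energy above the separated molecules at M06-2X/def2-TZVP//B3LYP-D3(BJ)/def2-SVP in the gas phase. Set against the geometry's own level, in electronic energy in the gas phase, the change from B3LYP-D3(BJ)/def2-SVP to M06-2X/def2-TZVP//B3LYP-D3(BJ)/def2-SVP raises the barrier, counted from the separated molecules, by 2.8 kcal/mol.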